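We start at the whiteboard with the ring of atoms in which the bonds change, and to see it we write out the whole step: `[CH2:1]=[CH:5][CH:4]=[CH2:2].CC[C:3]#[C:7]C(C)=O>>CC[C:3]1=[C:7](C(C)=O)[CH2:2][CH:4]=[CH:5][CH2:1]1`. Let us walk round that ring at the saddle point: the reacting atoms C1, C5, C4, C2, C7 and C3 form a ring of six atoms. On the left, C3 carries the ethyl group and C7 the acetyl group. Two bonds form, C1-C3 and C2-C7. C5-C4 rises to a double bond. C1-C5 drops to a single bond, and C4-C2 drops to a single bond. C3-C7 is drawn as a triple bond on the left and a double bond on the right. The step drawn here, read from left to right, is a Diels-Alder reaction with an alkyne as the dienophile. Turning an acyl group about its bond to the alkyne carbon can give more than one saddle point, and this record holds one, so its barrier is not shown to be the lowest; in a check of twelve reactions of ester and ketone alkynes (b3lyp-d3bj with def2-svp, three starts each, one group turned) two or three were found, the next about as high as the lowest on ten.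

We found the saddle point and the minima on both sides at B3LYP-D3(BJ)/def2-SVP in the gas phase, and every other level is a single point on those structures. How high is the barrier at each level? And how far does each number lie from the one at the level of the optimisation?

The setting, unless another is named: electronic energy, B3LYP-D3(BJ)/def2-SVP, the gas phase, with a barrier measured from the separated molecules. We begin there, with a barrier of 14.4 kcal/mol in electronic energy above the separated molecules at B3LYP-D3(BJ)/def2-SVP in the gas phase. Now the dispersion term stays and the basis set changes, and the calculation has a barrier of 13.3 kcal/mol in electronic energy above the separated molecules at B3LYP-D3(BJ)/6-31G(d)//B3LYP-D3(BJ)/def2-SVP in the gas phase. Next on the board we write a barrier of 24.1 kcal/mol in electronic energy above the separated molecules at B3LYP/def2-SVP//B3LYP-D3(BJ)/def2-SVP in the gas phase. Beside it goes a barrier of 23.1 kcal/mol in electronic energy above the separated molecules at B3LYP/6-31G(d)//B3LYP-D3(BJ)/def2-SVP in the gas phase. We turn to the other functional and find a barrier of 16.8 kcal/mol in electronic energy above the separated molecules at M06-2X/6-31G(d)//B3LYP-D3(BJ)/def2-SVP in the gas phase. The last entry is a barrier of 18.2 kcal/mol in electronic energy above the separated molecules at M06-2X/6-311+G(d,p)//B3LYP-D3(BJ)/def2-SVP in the gas phase.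

Now the reaction energies, in the same order. We start with a reaction energy of -63.7 kcal/mol in electronic energy between the separate, relaxed molecules of the two sides at B3LYP-D3(BJ)/def2-SVP in the gas phase. Next comes a reaction energy of -63.5 kcal/mol in electronic energy between the separate, relaxed molecules of the two sides at B3LYP-D3(BJ)/6-31G(d)//B3LYP-D3(BJ)/def2-SVP in the gas phase. The board then takes a reaction energy of -53.7 kcal/mol in electronic energy between the separate, relaxed molecules of the two sides at B3LYP/def2-SVP//B3LYP-D3(BJ)/def2-SVP in the gas phase. Beside it we place a reaction energy of -53.6 kcal/mol in electronic energy between the separate, relaxed molecules of the two sides at B3LYP/6-31G(d)//B3LYP-D3(BJ)/def2-SVP in the gas phase. The calculation continues with a reaction energy of -66.4 kcal/mol in electronic energy between the separate, relaxed molecules of the two sides at M06-2X/6-31G(d)//B3LYP-D3(BJ)/def2-SVP in the gas phase. We close this column with a reaction energy of -60.2 kcal/mol in electronic energy between the separate, relaxed molecules of the two sides at M06-2X/6-311+G(d,p)//B3LYP-D3(BJ)/def2-SVP in the gas phase.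

What remains is the barrier at each level set against the level of the optimisation. We take the levels in the same order. In electronic energy in the gas phase, the change from B3LYP-D3(BJ)/def2-SVP to B3LYP-D3(BJ)/6-31G(d)//B3LYP-D3(BJ)/def2-SVP lowers the barrier, counted from the separated molecules, by 1.1 kcal/mol. For the dispersion term itself, at B3LYP-D3(BJ)/def2-SVP, in electronic energy, the D3(BJ) dispersion term lowers the barrier, counted from the separated molecules, by 9.7 kcal/mol. Our next line on the board says that in electronic energy in the gas phase, the change from B3LYP-D3(BJ)/def2-SVP to B3LYP/6-31G(d)//B3LYP-D3(BJ)/def2-SVP raises the barrier, counted from the separated molecules, by 8.7 kcal/mol. We write down next that in electronic energy in the gas phase, the change from B3LYP-D3(BJ)/def2-SVP to M06-2X/6-31G(d)//B3LYP-D3(BJ)/def2-SVP raises the barrier, counted from the separated molecules, by 2.4 kcal/mol. Our final line says that in electronic energy in the gas phase, the change from B3LYP-D3(BJ)/def2-SVP to M06-2X/6-311+G(d,p)//B3LYP-D3(BJ)/def2-SVP raises the barrier, counted from the separated molecules, by 3.8 kcal/mol.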